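`C[C:8]1(C)[O:7][CH:9]=[C:4]1C(=O)C(F)(F)F>>C[C:8](C)=[C:4](C(=O)C(F)(F)F)[CH:9]=[O:7]`

`CC(=O)OC[C:4]1=[CH:9][O:7][C:8]1(C)C>>CC(=O)OC[C:4]([CH:9]=[O:7])=[C:8](C)C`

One class holds both reactions shown: taken from left to right as drawn, either one is a four-electron ring opening of a 2H-oxete.

Same in both: the left-hand side is a four-membered ring of one oxygen and three carbons, with a dimethyl carbon on one side of the oxygen and a carbon bearing one hydrogen on the other. Labels, going round: C4, C9, O7, C8, back to C4. C8 is the dimethyl carbon, C9 carries the hydrogen, and the ring double bond joins C9 and C4. The right-hand side is open-chain, an aldehyde with C9 as its carbonyl carbon. Bond changes, told once for both members: O7-C8 breaks, so the ring is gone. O7-C9 rises to a double bond. C4-C8 rises to a double bond. C9-C4 drops to a single bond. One group differs, the one on C4. The trifluoroacetyl member has a trifluoroacetyl group there, attached through its carbonyl carbon; the acetoxymethyl member has an acetoxymethyl group, attached through its methylene carbon. Note for later: on both sides that group stands directly on C4, an atom whose bonds change. On the left C4 is a ring atom; on the right it is the alkene carbon that also bears the aldehyde carbon C9.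

Two reaction energies within 1.0 kcal/mol of each other are too close to call; otherwise the more negative one is named as the lower; the level B3LYP-D3(BJ)/def2-SVP and electronic energy are common to the four reaction energies; reactants and products keep their gas-phase structures, and the solvent model is applied to these in a single-point calculation; a reaction energy is, for both members, the difference between the reactant and the product, each at its lowest located minimum, left-hand side subtracted from right-hand side.

The trifluoroacetyl member's reaction energy in the gas phase amounts to -13.3 kcal/mol, the acetoxymethyl member's to -21.5 kcal/mol: the acetoxymethyl member is lower in reaction energy by 8.2 kcal/mol.

In a conductor-like polarizable continuum model of acetonitrile the trifluoroacetyl member shows a reaction energy of -13.4 kcal/mol, the acetoxymethyl member one of -22.4 kcal/mol, so that the acetoxymethyl member lies 9.0 kcal/mol lower.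

The difference, the acetoxymethyl member's reaction energy less the trifluoroacetyl member's, is what a formal exchange would cost or give: the acetoxymethyl member's reaction forwards together with the trifluoroacetyl member's backwards.

Between the gas phase and the conductor-like model of acetonitrile the shifts in reaction energy are -0.1 kcal/mol for the trifluoroacetyl member, -0.9 kcal/mol for the acetoxymethyl member; the difference reads -8.2 kcal/mol in the gas phase and -9.0 kcal/mol in the conductor-like model of acetonitrile and so changes by 0.8 kcal/mol.

From 264 reactions of this class 368 pairs were formed and counted: 0.6 kcal/mol is the median size of a difference's change, 1.0 kcal/mol that of a reaction energy's shift; in eight pairs out of ten the change is 1.1 kcal/mol or less; a lower member can be named in the gas phase in 303 pairs: in the conductor-like model of acetonitrile the same member is lower in 289, the other in none, and the call is too close in 14; that count includes this pair.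

On a further pair from this class, estimate the difference in the conductor-like model of acetonitrile by the one in the gas phase; eight times out of ten the two lie within 1.1 kcal/mol; in 289 of the 303 ranked pairs the lower member stays the same; for a single reaction energy the median shift is 1.0 kcal/mol, above the difference's 0.6 kcal/mol yet under two times that; the accuracy of the continuum model is not what these counts test.

In this pair the difference changes by 0.8 kcal/mol, within the rule's 1.1 kcal/mol; the ranking is the same both times: the acetoxymethyl member lies lower in the gas phase and in the conductor-like model of acetonitrile.

How often such an estimate holds was counted on some computed cases of the class; for further cases it may hold less often.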